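Bonds to make and change in `C[CH:4]=[O:6].C/[CH:5]=[C:7](/C)N>>C[CH:4]1[O:6][C:7](C)(N)[CH:5]1C`: C5-C4 forms, C7-O6 forms, C7-C5 drops to a single bond, C4-O6 drops to a single bond. A carbon-carbon bond forms, a carbon-oxygen bond forms, a carbon-carbon double bond becomes a single bond and a carbon-oxygen double bond becomes a single bond: this pattern the step shares with the other members of its class, steps that start from two molecules, all from a public data set, all recomputed alike. The class takes in which changing bonds share an atom and leaves out all else in a structure; in size the members go up to 10 non-hydrogen atoms. The left molecule is acetaldehyde, `C[CH:4]=[O:6]`: C4 is the carbonyl carbon, carrying a methyl group and one hydrogen, and O6 is its oxygen, bonded to no other atom. The right molecule is an enamine, `C/[CH:5]=[C:7](/C)N`. Its alkene carbon C5 carries a methyl group and one hydrogen; its alkene carbon C7 carries a methyl group and the amino group, whose nitrogen has two hydrogens. As drawn, the two methyl groups lie trans across C7-C5, which puts the C5 methyl group on the same side as the amino group. Note to self: the new bonds pair the carbonyl carbon with the hydrogen-bearing alkene carbon, and the carbonyl oxygen with the amine-bearing alkene carbon. The product is an oxetane, `C[CH:4]1[O:6][C:7](C)(N)[CH:5]1C`, with a ring of four atoms. O6 is now an ether oxygen between C4 and C7. C7 now bears O6, C5, its methyl group and the amino group, while C5 bears both ring carbons, its methyl group and its hydrogen. On geometries from B3LYP-D3(BJ)/def2-SVP throughout: electronic energies in the gas phase, with barriers from the separated molecules. Between B3LYP/def2-SVP and B3LYP-D3(BJ)/def2-SVP this step's barrier moves by -6.3 kcal/mol: from 31.4 kcal/mol to 25.1 kcal/mol. In its class, 193 steps computed alike, the same change comes to -5.7 kcal/mol in the median and to between -7.1 kcal/mol and -4.8 kcal/mol in eight of ten: this step lies inside that span. For a next step of this class computed alike, add the class's median to its barrier at B3LYP/def2-SVP and allow 1.4 kcal/mol either way for the barrier at B3LYP-D3(BJ)/def2-SVP: eight of ten or more of the counted steps lay inside. Taken as it is, this step's barrier at B3LYP/def2-SVP misses the one at B3LYP-D3(BJ)/def2-SVP by 6.3 kcal/mol; the sum with the median, 25.7 kcal/mol, is 0.6 kcal/mol off, within the allowance. This step is itself among the 193 steps counted.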